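The bonds to be made and broken are read from the labelled reaction `CC(C)(C)/[CH:1]=[CH:5]/[CH2:2][S@@:9](C)=[O:7]>>CC(C)(C)[C@H:1]([O:7][S:9]C)[CH:5]=[CH2:2]`: C1-O7 forms and C2-S9 breaks. As drawn, from left to right, this step is a [2,3]-sigmatropic rearrangement of an allylic sulfoxide or selenoxide (the Mislow-Evans type). The reactant `C[S@@:9](=[O:7])[CH2:2]/[CH:5]=[CH:1]/C(C)(C)C` is an open-chain molecule with a single sulfur centre, S9. This sulfur carries a methyl group, the doubly bonded oxygen O7 and the methylene carbon C2. C2 is joined to C5, and C5 is joined by a double bond, drawn trans, to C1. Each of the two alkene carbons bears a hydrogen, and C1 also bears a tert-butyl group. The three carbons C1, C5 and C2 thus make up the allyl unit, with the sulfur on C2 at one end and the tert-butyl group on C1 at the other. The oxygen O7 bonds to the tert-butyl-bearing carbon, and the sulfur parts from the methylene carbon. Three further bonds change their order between the drawn structures. C5-C2 rises to a double bond. C1-C5 drops to a single bond. S9-O7 drops to a single bond. At the transition state the reacting atoms C1, C5, C2, S9 and O7 form a ring of five atoms. In the product `[CH2:2]=[CH:5][C@@H:1]([O:7][S:9]C)C(C)(C)C`, C1 bears O7, a hydrogen, the tert-butyl group and a vinyl group with C2 as its methylene end, and S9 bears two groups, O7 and the methyl group. The stereocentre is drawn at S9 in the reactant and at C1 in the product. The geometries come from B3LYP-D3(BJ)/def2-SVP; the barriers, electronic energies in the gas phase, count from the reactant at its lowest located minimum. +7.0 kcal/mol: by so much this step's barrier moves from B3LYP-D3(BJ)/def2-SVP, 11.1 kcal/mol, to B3LYP-D3(BJ)/def2-TZVP, 18.1 kcal/mol. For that change the class's median is +5.9 kcal/mol over 114 steps computed alike; eight of ten lie between +2.4 kcal/mol and +7.3 kcal/mol; this step lies inside that span. What to allow for on a next step of this class computed alike: 3.5 kcal/mol around the barrier at B3LYP-D3(BJ)/def2-SVP with the class's median added, as in eight of ten or more of these steps. On this step itself 11.1 kcal/mol with the median added gives 17.0 kcal/mol, 1.1 kcal/mol from the 18.1 kcal/mol at B3LYP-D3(BJ)/def2-TZVP: within that allowance; with nothing added the two barriers lie 7.0 kcal/mol apart; this step is itself among the 114 steps counted.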